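What does it take to get from the left side to the right side of `Cc1cccc([C:7](=[O:3])[CH2:9][SiH:8](C)C)c1>>Cc1cccc([C:7]([O:3][SiH:8](C)C)=[CH2:9])c1`, and what does the top of the climb look like?

The forecaster's first thought on seeing the two sides was that silicon would leave C9 for O3 within the one molecule. Let us read the drawing before we follow that thought further. On the left, C7 is the carbonyl carbon: it carries O3 by a double bond, the ring with its methyl group in the meta position, and C9. C9 is a methylene carbon, and it is bonded to Si8, which bears two methyl groups and one hydrogen. On the right, Si8 is bonded to O3, and C9 has become a methylene end joined to C7 by a double bond. So Si8-O3 forms and Si8-C9 breaks, while C9-C7 rises to a double bond and C7-O3 drops to a single bond.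

From there, the forecaster reasoned that all of this would happen in one concerted event. The forecaster pictured a cyclic transition state holding Si8, C9, C7 and O3. The forecaster thought that silicon would manage this bridge because of its size and its ability to expand its coordination. The forecaster reasoned that the small ring would add to the barrier, and that stretching the silicon-carbon bond would add to it as well. The aryl group on C7 was thought to take a little off the barrier through conjugation. The forecaster assumed that the two methyl groups and the hydrogen on silicon would be small enough to add almost nothing. From these costs the forecaster judged what the barrier would be, and guessed a single figure for it. The forecaster expected the silicon-carbon bond to be clearly stretched at the transition state. The silicon-oxygen bond should still be longer there than its final value. The forecaster guessed a length for each of them. With both bonds caught between their two ends, the forecaster concluded that the transition state would be central.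

The step drawn here, read from left to right, is a 1,3-shift of a silyl group from carbon to oxygen.

Now to the calculation, one thing at a time. Its saddle point carries a single imaginary frequency of 420i cm-1. Along the path the bonds change in one stage. Which atoms are moving in that vibration? Si8-C9 makes up 70% of the stretching of the two forming and breaking bonds in the imaginary mode, and Si8-O3 makes up 30% of the stretching of the two forming and breaking bonds in the imaginary mode.

Take the two bonds one at a time. Begin with the bond that breaks, which opens with Si8-C9 at 1.90 Å at the reactant end of the path. The optimised saddle point has Si8-C9 at 2.25 Å at the transition state. The forecast of 2.25 Å for Si8-C9 came out exactly right, which counts as a hit. Turn now to the bond that forms, whose goal is Si8-O3 at 1.69 Å at the product end of the path. On the way there, the computed structure has Si8-O3 at 1.96 Å at the transition state. The forecast of 2.05 Å for Si8-O3 came out 0.09 Å too long, which counts as a hit.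

Your question about the cost needs an energy, and an energy needs a convention: barriers are counted from the reactant at its lowest located minimum; unless something else is named they are given in free energy (harmonic, 1 atm), in the gas phase, at ωB97M-V/def2-TZVP//B3LYP-D3(BJ)/def2-SVP. The barrier in free energy (harmonic, 1 atm) above the reactant at its lowest located minimum in the gas phase, always with the saddle point and the minima on both sides as optimised at B3LYP-D3(BJ)/def2-SVP, comes to 33.1 kcal/mol at B3LYP-D3(BJ)/def2-SVP, 31.6 kcal/mol at B3LYP-D3(BJ)/def2-TZVP, 30.6 kcal/mol at M06-2X/def2-TZVP, 30.1 kcal/mol at PBE0-D3(BJ)/def2-TZVP and 29.8 kcal/mol at ωB97M-V/def2-TZVP. The blind forecast of 30.0 kcal/mol for the barrier in free energy (harmonic, 1 atm) above the reactant at its lowest located minimum at ωB97M-V/def2-TZVP//B3LYP-D3(BJ)/def2-SVP in the gas phase came out 0.2 kcal/mol too high, which counts as a hit. Comparing the two ends of the step gives a reaction energy in free energy (harmonic, 1 atm) between the separate, relaxed molecules of the two sides at ωB97M-V/def2-TZVP//B3LYP-D3(BJ)/def2-SVP in the gas phase that comes to -8.4 kcal/mol.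

The other part of your question is how the top of the climb looks, and for that we need a measure of how far each bond has come: by bond order is meant the Wiberg bond order in the IAO basis, by charge the IAO charge, at B3LYP-D3(BJ)/def2-SVP. The two bonds at silicon show an Si8-O3 bond order of 0.43 at the transition state and an Si8-C9 bond order of 0.40. Around C7 the calculation has a C9-C7 bond order of 1.32 and a C7-O3 bond order of 1.36. Silicon and oxygen open with a charge of 0.97 e on Si8 at the reactant end of the path and a charge of -0.42 e on O3. Then come a charge of 1.05 e on Si8 at the transition state and a charge of -0.50 e on O3. Measured against the whole path, Si8-O3 has made 56% of its change in bond order, and Si8-C9 has made 54% of its change in bond order. On average the two forming and breaking bonds stand at 55% of their change in bond order. The blind forecast that the transition state would be central holds: this is a central transition state.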